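`C[C:4](=O)[O:9]/[C:5](C)=[CH:3]\[C:2](C)=[N:1]\c1ccco1`

The forecaster reasoned from the acetyl carbon C4 in the two structures that follow. The step as drawn runs `C[C:4](=O)[O:9]/[C:5](C)=[CH:3]\[C:2](C)=[N:1]\c1ccco1>>C[C:4](=O)[N:1](c1ccco1)/[C:2](C)=[CH:3]\[C:5](C)=[O:9]`. As drawn, from left to right, this step is a 1,5-shift of an acyl group from oxygen to nitrogen.

What can be read off the drawing? On the left C4 sits on O9, O9 sits on C5, and the chain runs from C5 through C3 and C2 to the imine nitrogen N1, which also bears the furyl ring. On the right C4 sits on N1. N1-C4 forms and O9-C4 breaks. N1-C2 drops to a single bond, C2-C3 rises to a double bond, C3-C5 drops to a single bond, and C5-O9 rises to a double bond.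

What follows from that for someone with no numbers? The forecaster judged that an amide and a conjugated enone would lie much lower than an enol ester and an imine. The forecaster assumed that the cyclic arrangement would be easily reached. The forecaster concluded from both points that the transition state would be early. O9-C4 should be stretched beyond an ordinary ester single bond, and N1-C4 should still be long and partly formed. The forecaster thought the furyl ring would leave N1 a weak nucleophile. The forecaster argued that this nucleophile and the lack of solvent to stabilise charge separation would govern the barrier.

What has to be known first? Is the structure between the two ends a true saddle point? The optimised structure has a single imaginary frequency of 284i cm-1.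

How high does it stand, then? Before any energy comes the convention: energies are given in electronic energy at ωB97X-D/def2-TZVP//B3LYP-D3(BJ)/def2-SVP in the gas phase, unless something else is named, and a barrier is counted from the reactant at its lowest located minimum. The two ends of the step are separated by a -7.4 kcal/mol reaction energy in electronic energy between the separate, relaxed molecules of the two sides at ωB97X-D/def2-TZVP//B3LYP-D3(BJ)/def2-SVP in the gas phase. The climb comes out as a barrier in electronic energy above the reactant at its lowest located minimum at ωB97X-D/def2-TZVP//B3LYP-D3(BJ)/def2-SVP in the gas phase that comes to 10.4 kcal/mol. The blind forecast of 24.0 kcal/mol for the barrier in electronic energy above the reactant at its lowest located minimum at ωB97X-D/def2-TZVP//B3LYP-D3(BJ)/def2-SVP in the gas phase came out 13.6 kcal/mol too high.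

What about the bond that breaks? The path opens with O9-C4 measuring 1.38 Å at the reactant end of the path and reaches O9-C4 measuring 1.58 Å at the transition state. The forecast of 1.70 Å for O9-C4 came out 0.12 Å too long, which counts as a hit.

And the bond that forms? The saddle point has N1-C4 measuring 1.84 Å. The forecast of 1.95 Å for N1-C4 came out 0.11 Å too long, which counts as a hit. The path closes with N1-C4 measuring 1.43 Å at the product end of the path.

One definition belongs here: by bond order is meant the Wiberg bond order in the IAO basis, by charge the IAO charge, at B3LYP-D3(BJ)/def2-SVP.

Which motion carries the system over the saddle point? In the calculation, N1-C4 makes up 72% of the stretching of the two forming and breaking bonds in the imaginary mode, and O9-C4 makes up 28% of the stretching of the two forming and breaking bonds in the imaginary mode.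

Charges come next, atom by atom. The path opens with -0.29 e on N1 at the reactant end of the path and reaches -0.21 e on N1 at the transition state. For the departing oxygen the pair is -0.33 e on O9 at the reactant end of the path and -0.36 e on O9 at the transition state. The acetyl carbon has 0.54 e on C4 at the reactant end of the path and 0.51 e on C4 at the transition state.

The remaining question is one of degree. How far have the bonds come at the saddle point? The computed structure has an N1-C4 bond order of 0.47 and an O9-C4 bond order of 0.64. Along the chain stand an N1-C2 bond order of 1.49 and a C2-C3 bond order of 1.27, and beyond them a C3-C5 bond order of 1.46 and a C5-O9 bond order of 1.27. N1-C4 has made 45% of its change in bond order, and O9-C4 has made 36% of its change in bond order. The two forming and breaking bonds have made 41% of their change in bond order on average, with a synchronicity of 0.89 at the transition state. The blind forecast that the transition state would be early does not hold: the transition state is central.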